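Groups on the reacting atoms, straight off the drawing: `C[c:5]1[n:1][n:6][cH:3][n:8][n:7]1.c1ccc([C:11]#[CH:9])nc1>>C[C@:5]12[N:1]=[N:6][C@H:3]([N:8]=[N:7]1)[CH:9]=[C:11]2c1ccccn1`. The step drawn here, read from left to right, is a Diels-Alder reaction of an azine with an alkyne. The azine is a six-membered ring of four nitrogens and two carbons, running C5, N1, N6, C3, N8, N7 and back to C5. C5 carries a methyl group and C3 carries a hydrogen, and each of these two carbons has ring nitrogens on both sides: N1 and N7 next to C5, N6 and N8 next to C3. The alkyne is a terminal one. C9 is its end carbon and carries a hydrogen; C11 carries a pyridine ring, attached through the ring carbon next to the ring nitrogen, which puts that ring nitrogen two bonds away from C11. Two bonds form: C5-C11 joins the methyl-bearing carbon to the pyridine-bearing carbon, and C3-C9 joins the two carbons that carry hydrogen. The alkyne adds across the two ring carbons, which stand opposite each other in the azine. C5-N1, C5-N7, N6-C3 and N8-C3 each drop to a single bond. N1-N6 and N7-N8 each rise to a double bond. C11-C9, a triple bond in the alkyne, is a double bond in the product. New in the product is a bicyclic cage with C5 and C3 as bridgeheads, linked by three bridges of two atoms each, two of nitrogens and one of carbons. C5 now bears the methyl group, N1, N7 and C11; C3 bears its hydrogen, N6, N8 and C9. Barriers from the separated molecules, in electronic energy, in the gas phase, on geometries optimised at B3LYP-D3(BJ)/def2-SVP. -10.1 kcal/mol: by so much this step's barrier moves from B3LYP/def2-SVP, 22.6 kcal/mol, to B3LYP-D3(BJ)/def2-SVP, 12.5 kcal/mol. Computed alike, 182 steps of its class show a median move of -9.1 kcal/mol; the middle eight tenths reach from -10.9 kcal/mol to -7.2 kcal/mol: this step lies inside that span. For a next step computed alike expect the barrier at B3LYP-D3(BJ)/def2-SVP within 1.9 kcal/mol of its barrier at B3LYP/def2-SVP plus the class's median: eight of ten or more of the counted steps lay inside. With nothing added this step's barriers at B3LYP/def2-SVP and at B3LYP-D3(BJ)/def2-SVP lie 10.1 kcal/mol apart; after the median is added the sum, 13.5 kcal/mol, stands 1.0 kcal/mol away, within the allowance. This step is one of the 182 steps counted.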